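How high a barrier stands between these two molecules and one five-membered ring? Look at the step as drawn: `CC[N+:6](=[CH2:9])[O-:3].N#CC[N:4]=[CH2:8]>>CC[N:6]1[CH2:9][CH2:8][N:4](CC#N)[O:3]1`. The step drawn here, read from left to right, is a 1,3-dipolar cycloaddition of a nitrone to an imine. This way round is computed here as a rival to the other one; whether partners of these two kinds take it in an experiment is not said here.

Start by sorting out the cast: partner A is `[CH2:9]=[N+:6]([O-:3])CC`, which bears O3, N6 and C9, and partner B is `[CH2:8]=[N:4]CC#N`, which bears N4 and C8. Partner A carries an ethyl group on N6, which bears the formal positive charge, and O3 bears the formal negative one. Partner B carries a cyanomethyl group on N4. Now read off the changes, as you would at the board. C9-C8 forms between the two carbon ends, and O3-N4 forms between oxygen and nitrogen. C9-N6 drops to a single bond, and C8-N4 drops to a single bond.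

That leaves you with questions. Does the path run in one stage? How long are the new bonds at the saddle point, and how far has each come? Which partner gives up charge?

Take the stages: in the calculation, along the path the bonds change in one stage. What does the saddle point look like? The optimised structure, of exo shape, has lengths of 1.89 Å for C9-C8 and 2.19 Å for O3-N4 at the transition state. How far has each bond come? The charges are IAO charges and the bond orders are of Wiberg's kind, in the IAO basis, at B3LYP-D3(BJ)/def2-SVP. C9-C8 stands at 58% of its change in bond order at the transition state, and O3-N4 stands at 36% of its change in bond order. At the transition state, C9-C8 is further along than O3-N4. Now the two drawn double bonds: the saddle point has C9-N6 with a bond order of 1.25 at the transition state and C8-N4 with a bond order of 1.44. Where does this point lie between the two ends? The saddle point is central, with a synchronicity of 0.77 at the transition state.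

Now the charge. Which way does it flow? Partner A has given up 0.14 e of charge at the transition state, and partner B has taken up 0.14 e of charge at the transition state. Look at the oxygen and compare -0.51 e on O3 at the reactant end of the path with -0.37 e on O3 at the transition state.

How high, then, is the climb? Energies are given in electronic energy at ωB97M-V/def2-TZVP//B3LYP-D3(BJ)/def2-SVP in the gas phase, unless something else is named, and a barrier is counted from the separated molecules. The calculation gives a 15.9 kcal/mol barrier in electronic energy above the separated molecules at ωB97M-V/def2-TZVP//B3LYP-D3(BJ)/def2-SVP in the gas phase. And where does the step end? It closes with a reaction energy in electronic energy between the separate, relaxed molecules of the two sides at ωB97M-V/def2-TZVP//B3LYP-D3(BJ)/def2-SVP in the gas phase that comes to -2.9 kcal/mol.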